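`[H]/[N:1]=[NH+:7]\[CH-:2]C.C[CH2:5]O`

A methyl group and one hydrogen sit on the reacting carbon C2, and a methyl group, a hydroxyl group and two hydrogens, one of them H5, sit on the reacting carbon C5, in the step drawn as `[H]/[N:1]=[NH+:7]\[CH-:2]C.C[CH2:5]O>>C[CH:2]([NH:7][NH2:1])[CH:5](C)O`. What changes in this step is this: a carbon-carbon bond forms, a hydrogen-nitrogen bond forms, a carbon-hydrogen bond breaks and a nitrogen-nitrogen double bond becomes a single bond; the class of this step holds steps that start from two molecules, taken from a public data set and computed anew, that share one pattern of such changes with it. Of a structure only the changing bonds, and which of them have an atom in common, decide on membership; 9 non-hydrogen atoms is the largest member's size. The reactant `[H]/[N:1]=[NH+:7]\[CH-:2]C` is an open chain of four non-hydrogen atoms. C2 carries a formal negative charge and is bonded to N7, which carries a formal positive charge and one hydrogen; N1, at the end of the chain, carries one hydrogen and is joined to N7 by the double bond. The other reactant, `C[CH2:5]O`, is ethanol, with C5 as its hydroxyl-bearing carbon. Between the two molecules C5-C2 forms, C5-H5 breaks, and the same hydrogen H5 ends up on N1 in the new bond N1-H5. The product `C[CH:5](O)[CH:2](C)[NH:7][NH2:1]` carries no formal charges. C2 now bears C5, a methyl group, a hydrogen and N7; C5 bears C2, a methyl group, the hydroxyl group and one hydrogen; N7 bears one hydrogen, and N1 bears two. Counted from the separated molecules: electronic energies, gas phase, geometries from B3LYP-D3(BJ)/def2-SVP throughout. Between M06-2X/def2-TZVP and ωB97M-V/def2-TZVP this step's barrier moves by -0.6 kcal/mol: from 38.1 kcal/mol to 37.5 kcal/mol. Eight of ten of the 44 steps of its class computed alike show a move between -1.4 kcal/mol and -0.1 kcal/mol, with a median of -0.9 kcal/mol: this step lies inside that span. For a next step computed alike expect the barrier at ωB97M-V/def2-TZVP within 0.8 kcal/mol of its barrier at M06-2X/def2-TZVP plus the class's median: the sum lay that near in eight of ten or more of the steps counted. Left as it stands, this step's 38.1 kcal/mol at M06-2X/def2-TZVP lies 0.6 kcal/mol from its barrier at ωB97M-V/def2-TZVP; the class's median added gives a sum of 37.2 kcal/mol, 0.3 kcal/mol away: within the allowance. The 44 steps counted include this step.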